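`O=[C:2]1C[CH:7]=[CH:3][NH:4]1`

What does a methyl group on C7 do to a ring contraction in which C7 itself takes on a new bond?

The hydrogen member is `O=[C:2]1C[CH:7]=[CH:3][NH:4]1>>[H]/[N:4]=[CH:3]/[C@H:7]1C[C:2]1=O`. The methyl member is `C[C:7]1=[CH:3][NH:4][C:2](=O)C1>>[H]/[N:4]=[CH:3]/[C@@:7]1(C)C[C:2]1=O`. The reactant of each is a five-membered ring holding N4, the carbonyl carbon C2, a methylene group, C7 and C3. In the product C2, C7 and the methylene carbon make a three-membered ring, and the C3-N4 unit hangs from C7 as an imine. Between reactant and product C2-C7 forms and C2-N4 breaks. The varied group sits on C7, an atom that takes part in the new bond.

How high is the barrier in each member? On the convention: barriers are counted from the reactant as the data set optimised it; unless something else is named they are given in electronic energy, in the gas phase, at ωB97X-D3/def2-TZVP. The energies at ωB97X-D3/def2-TZVP are those of the data set of Grambow, Pattanaik and Green; the set checked for each saddle point that the motion of the imaginary mode fits the bonds that change and reports no path followed down from any of them; bond orders, charges and any energy named at B3LYP-D3(BJ)/def2-SVP are ours, on the data set's geometries. For the two barriers the calculation finds that from the hydrogen member to the methyl member the barrier in electronic energy at ωB97X-D3/def2-TZVP in the gas phase (above the reactant as the data set optimised it) goes up by 2.2 kcal/mol, from 71.9 kcal/mol to 74.1 kcal/mol.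

How far has the bond at the substituted carbon come at the saddle point? A word on the measure: by bond order is meant the Wiberg bond order in the IAO basis, at B3LYP-D3(BJ)/def2-SVP on the data set's geometries. For the bond to C7, the share of its change in bond order that C2-C7 has made at the transition state of the hydrogen member, 39%, and the share of its change in bond order that C7-C2 has made at the transition state of the methyl member, 42%, are about the same.

What of the bond that breaks, one atom removed from the methyl group? Here the share of its change in bond order that C2-N4 has made at the transition state of the hydrogen member, 85%, and the share of its change in bond order that N4-C2 has made at the transition state of the methyl member, 82%, are about the same.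

Which of the two bonds is further along within each saddle point? In the parent, at the transition state of the hydrogen member, C2-N4 is further along than C2-C7. With the methyl group in place, at the transition state of the methyl member, C7-C2 is less advanced than N4-C2.

How evenly do the bonds change? The computed measure says that the synchronicity at the transition state of the hydrogen member, 0.63, and that at the transition state of the methyl member, 0.67, are about the same.

Where does the saddle point stand between the two sides? Averaged over both bonds, the mean share of their change in bond order that the two forming and breaking bonds have made at the transition state of the hydrogen member, 62%, and that at the transition state of the methyl member, 62%, are about the same, and the transition state is late in both members.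

What energy separates product from reactant? In the calculation, the reaction energy in electronic energy at ωB97X-D3/def2-TZVP in the gas phase (between the two sides as the data set optimised them) for the hydrogen member, 49.6 kcal/mol, is lower than that for the methyl member, 50.7 kcal/mol.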